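`Br[C:7]([CH:2]=[CH2:3])=[CH2:5].C1CC1[CH:9]=[O:6]>>Br[C:7]1=[CH:2][CH2:3][O:6][C@@H:9](C2CC2)[CH2:5]1`

`Br[C:7]([CH:2]=[CH2:3])=[CH2:5].FC(F)(F)[CH:9]=[O:6]>>FC(F)(F)[C@@H:9]1[CH2:5][C:7](Br)=[CH:2][CH2:3][O:6]1`

One class holds both reactions shown: taken from left to right as drawn, either one is a hetero-Diels-Alder reaction of a diene with a heterodienophile.

The left-hand side of both reactions holds the same diene, which carries bromine on C7 and has double bonds between C5 and C7 and between C2 and C3. Its partner in each case is an aldehyde, with a double bond between C9 and O6 and one hydrogen on C9. The right-hand side of both is a single molecule, a six-membered ring running through C7, C2, C3, O6, C9 and C5. Two bonds are new there: C5-C9 and C3-O6. C5-C7 drops to a single bond. C2-C3 drops to a single bond. C9-O6 drops to a single bond. C7-C2 rises to a double bond, the one double bond of the ring. The one group that is changed stands on C9. In the cyclopropyl member it is a three-membered carbon ring, bound through one of its ring carbons; in the trifluoromethyl member it is a carbon bearing three fluorines. On the left-hand side the group sits on C9, an atom whose bonds change. On the right-hand side it sits on that same atom, now a ring carbon bonded to C5 and O6.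

Two reaction energies within 1.0 kcal/mol of each other are too close to call; otherwise the more negative one is named as the lower; the structures of reactants and products were optimised once, at B3LYP-D3(BJ)/def2-SVP, and both levels use them; either member's reaction energy is a difference between the separate, relaxed molecules of the two sides: right-hand side less left-hand side; the four reaction energies are electronic energies, computed for the gas phase.

The cyclopropyl member has a reaction energy of -26.0 kcal/mol at M06-2X/def2-TZVP, the trifluoromethyl member one of -37.6 kcal/mol: a difference of 11.6 kcal/mol, and the trifluoromethyl member lies lower.

The reaction energies at ωB97M-V/def2-TZVP are -25.8 kcal/mol (the cyclopropyl member) and -36.6 kcal/mol (the trifluoromethyl member); the two differ by 10.8 kcal/mol, with the trifluoromethyl member the lower.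

The difference, the trifluoromethyl member's reaction energy less the cyclopropyl member's, is what a formal exchange would cost or give: the trifluoromethyl member's reaction forwards together with the cyclopropyl member's backwards.

On going from M06-2X/def2-TZVP to ωB97M-V/def2-TZVP the reaction energy of the cyclopropyl member shifts by +0.2 kcal/mol, the one of the trifluoromethyl member by +1.0 kcal/mol; that takes the difference from -11.6 kcal/mol to -10.8 kcal/mol: a change of 0.8 kcal/mol.

For this class the count runs over 527 pairs, which draw on 530 reactions: signs aside, the median is 0.7 kcal/mol for a reaction energy's shift and 0.2 kcal/mol for a difference's change, and 0.5 kcal/mol bounds the change in eight pairs out of ten; a lower member can be named at M06-2X/def2-TZVP in 373 pairs: at ωB97M-V/def2-TZVP the same member is lower in 354, the other in none, and the call is too close in 19; this pair was itself counted.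

For one more pair from the class, the difference at M06-2X/def2-TZVP is kept as the estimate at ωB97M-V/def2-TZVP, with 0.5 kcal/mol either way covering eight cases out of ten; of the 373 ranked pairs the ranking survives in 354; single reaction energies are shifted at least twice as much, 0.7 kcal/mol against 0.2 kcal/mol in the median; the accuracy of either level is not what these counts test.

Carried over unchanged, this pair's difference would be off by 0.8 kcal/mol, outside the 0.5 kcal/mol allowed; the ranking is the same both times: the trifluoromethyl member lies lower at M06-2X/def2-TZVP and at ωB97M-V/def2-TZVP.

How often such an estimate holds was counted on some computed cases of the class; for further cases it may hold less often.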